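`[BH3-:5][NH3+:7].C[C@H](c1ccc(Br)cc1)[CH:4]=[O:8]>>[BH2:5][NH2:7].C[C@H](c1ccc(Br)cc1)[CH2:4][OH:8]`

`[BH3-:5][NH3+:7].C[C@H](C(F)F)[CH:4]=[O:8]>>[BH2:5][NH2:7].C[C@H](C(F)F)[CH2:4][OH:8]`

The pair shown is made of two reactions of a single class: from left to right as drawn, a transfer of two hydrogens from an amine borane to a carbonyl group each time.

Both reactions have the same amine borane on the left-hand side: boron B5 bonded to nitrogen N7, with H5 among the hydrogens on B5 and H7 among the hydrogens on N7. The other molecule on the left is an aldehyde, in the 4-bromophenyl member and in the difluoromethyl member alike, with C4 doubly bonded to O8. The right-hand side of each holds two molecules again: the boron-nitrogen compound, now lacking H7 and H5, and a primary alcohol. The bookkeeping between the two sides comes down to a few bonds. The right-hand side has two bonds that the left-hand side has not: H5-C4 and H7-O8. Two bonds are gone: B5-H5 and H7-N7. C4-O8 drops to a single bond. The 4-bromophenyl member carries a 4-bromophenyl group where the difluoromethyl member carries a difluoromethyl group, and that is the one change of group. On the left-hand side it stands on the carbon next to the aldehyde carbon C4. On the right-hand side it stands on that same carbon, next to C4, which now bears the hydroxyl oxygen O8. So the changed group sits on no atom whose bonds change: one carbon lies between it and C4.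

A reaction energy is, for both members, the difference between the separate, relaxed molecules of the two sides, left-hand side subtracted from right-hand side; only the level changes; the reaction energies stay electronic and in the gas phase; the structures of reactants and products were optimised once, at B3LYP-D3(BJ)/def2-SVP, and both levels use them; two reaction energies within 1.0 kcal/mol of each other are too close to call; otherwise the more negative one is named as the lower.

Taken at B3LYP-D3(BJ)/def2-SVP, the reaction energy is -22.6 kcal/mol in the 4-bromophenyl member's case and -25.0 kcal/mol in the difluoromethyl member's, so that the difluoromethyl member lies 2.4 kcal/mol lower.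

For the reaction energy at ωB97M-V/def2-TZVP the calculation returns -24.3 kcal/mol for the 4-bromophenyl member and -25.8 kcal/mol for the difluoromethyl member: the difluoromethyl member is lower in reaction energy by 1.5 kcal/mol.

The difference, the difluoromethyl member's reaction energy less the 4-bromophenyl member's, is what a formal exchange would cost or give: the difluoromethyl member's reaction forwards together with the 4-bromophenyl member's backwards.

Between B3LYP-D3(BJ)/def2-SVP and ωB97M-V/def2-TZVP the shifts in reaction energy are -1.7 kcal/mol for the 4-bromophenyl member, -0.8 kcal/mol for the difluoromethyl member; that takes the difference from -2.4 kcal/mol to -1.5 kcal/mol: a change of 0.9 kcal/mol.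

Within the class (271 counted pairs from 249 reactions), by size, reaction energies shift by 1.7 kcal/mol in the median and differences change by 0.5 kcal/mol; eight in ten differences change by no more than 1.3 kcal/mol; for the 198 pairs that can be ranked at B3LYP-D3(BJ)/def2-SVP, the ranking at ωB97M-V/def2-TZVP is the same in 183, reversed in none and too close to call in 15; this pair is part of that count.

For one more pair from the class, no correction is applied: the difference at B3LYP-D3(BJ)/def2-SVP is taken over at ωB97M-V/def2-TZVP, and eight times out of ten that misses by 1.3 kcal/mol or less; the lower member stays the lower in 183 of 198 pairs that can be ranked; the 0.5 kcal/mol of a difference compares with 1.7 kcal/mol for a reaction energy on its own: at least double; agreement between the two settings is counted; the accuracy of either level is a separate matter.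

Carried over unchanged, this pair's difference would be off by 0.9 kcal/mol, within the 1.3 kcal/mol allowed; and the difluoromethyl member keeps the lower reaction energy from B3LYP-D3(BJ)/def2-SVP to ωB97M-V/def2-TZVP.

How often such an estimate holds was counted on some computed cases of the class; for further cases it may hold less often.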